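At the reactant end of the path lie two partners, and the step as drawn runs from left to right: `CC[N-:7]/[N+:8](C)=[N:5]/C.Cl[C:9]#[CH:1]>>CC[N:7]1[N:8](C)[N:5](C)[CH:1]=[C:9]1Cl`. The step drawn here, read from left to right, is a 1,3-dipolar cycloaddition of an azimine to an alkyne. The azimine is a chain of three nitrogen atoms, N7, N8 and N5, with N8 in the middle. N7 carries the ethyl group and the formal negative charge. N8 carries a methyl group and the formal positive charge. N5 carries a methyl group as well and is joined to N8 by a double bond. The alkyne has a triple bond between C9, which bears the chlorine atom, and C1, which bears the hydrogen atom. Two bonds form, N5-C1 and N7-C9, each from an outer nitrogen atom of the chain to a carbon atom of the alkyne. N5-N8 drops to a single bond. C1-C9 is triple on the left of the drawing and double on the right, with the chlorine atom still on C9. The drawn product is a neutral five-membered ring of three nitrogen atoms and two carbon atoms.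

Unless something else is named, an energy here is an electronic energy at B3LYP-D3(BJ)/def2-SVP in the gas phase, and a barrier is counted from the complex of the two partners. By bond order is meant the Wiberg bond order in the IAO basis, by charge the IAO charge. The bonds to look at are N5-C1 and N7-C9. In the calculation, 2% into the stretch of the path in which the bonds change, the electronic energy at B3LYP-D3(BJ)/def2-SVP in the gas phase stands at 8.6 kcal/mol above the complex of the two partners; N5-C1 is 2.53 Å long (bond order 0.07), N7-C9 is 2.64 Å long (0.05).

Where on the path does the transition state lie? The transition state comes at 38% of the stretch of the path in which the bonds change. How high does the transition state stand? The climb to it comes out as a 17.1 kcal/mol barrier in electronic energy above the complex of the two partners at B3LYP-D3(BJ)/def2-SVP in the gas phase. Alongside it stands a 19.7 kcal/mol barrier in electronic energy above the complex of the two partners at ωB97M-V/def2-TZVP//B3LYP-D3(BJ)/def2-SVP in the gas phase. How far have N5-C1 and N7-C9 come at the transition state? The two forming bonds have made 29% of their change in bond order at the transition state, on average: by that measure (under 40% early, over 60% late) it is early; where it lies on the way, in per cent of the stretch, is another measure. Do N5-C1 and N7-C9 change one after the other or together? Along the path N7-C9 and N5-C1 change together. N5-C1 reaches half of its change at 54% of the stretch of the path in which the bonds change, and N7-C9 reaches half of its change at 54% of that stretch. The path runs in one stage.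

Then N5-C1 and N7-C9 are again the bonds to look at. 99% into the stretch of the path in which the bonds change, the electronic energy at B3LYP-D3(BJ)/def2-SVP in the gas phase stands at 36.7 kcal/mol below the complex of the two partners; N5-C1 is 1.51 Å long (bond order 1.03), N7-C9 is 1.52 Å long (0.96). The point at 99% of that stretch is not the path's end: its energy stands 12.9 kcal/mol above the minimum at the product end of the path. The calculation gives the step a reaction energy of -49.6 kcal/mol in electronic energy between the minima at the two ends of the path at B3LYP-D3(BJ)/def2-SVP in the gas phase.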